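`CC[C@@:8]1(C2CC2)[CH2:1][C:5](=O)[O:4]1>>CC[C:8](C1CC1)=[O:4].O=[C:5]=[CH2:1]`

`CC[C@@:8]1(c2cc(F)cc(F)c2)[CH2:1][C:5](=O)[O:4]1>>CC[C:8](c1cc(F)cc(F)c1)=[O:4].O=[C:5]=[CH2:1]`

The two reactions shown share their class: either one, taken from left to right as drawn, is a [2+2] cycloreversion of a beta-lactone to a ketene and a carbonyl compound.

The single change between the two structures is the group on C8: a cyclopropyl group in the cyclopropyl member, a 3,5-difluorophenyl group in the 3,5-difluorophenyl member. On the left-hand side of each reaction stands one molecule, the beta-lactone, whose four-membered ring runs from C8 through C1 and C5 to O4 and back to C8. C5 carries a carbonyl oxygen outside that ring, and C8 carries an ethyl group beside the changed group. On the right-hand side of each reaction stand two molecules: the ketene, made of C1, C5 and the oxygen that C5 carried, and the carbonyl compound, which holds C8 and O4. The same two bonds are gone in both reactions, C1-C8 and O4-C5, and the ring with them. The right-hand side has two double bonds in their place: C1-C5 rises to a double bond, and C8-O4 rises to a double bond. C8 has four bonded neighbours on the left-hand side and three on the right-hand side. The changed group stands directly on C8, an atom whose bonds change, on both sides of each reaction, and it is joined to C8 through one carbon of its ring. In the 3,5-difluorophenyl member each fluorine atom stands on a ring carbon two bonds away from that carbon. On the right-hand side the changed group belongs to the carbonyl compound, and the ketene is the same molecule for both members.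

The four reaction energies are electronic energies, computed at B3LYP-D3(BJ)/def2-SVP; a reaction energy is, for both members, the difference between the separate, relaxed molecules of the two sides, left-hand side subtracted from right-hand side; two reaction energies within 1.0 kcal/mol of each other are too close to call; otherwise the more negative one is named as the lower; the structures of reactants and products were optimised once, in the gas phase, and both media use them. In the gas phase the reaction energy of the cyclopropyl member is 25.4 kcal/mol and that of the 3,5-difluorophenyl member 26.3 kcal/mol: too close to call, the difference being 0.9 kcal/mol. In a conductor-like polarizable continuum model of toluene, 25.2 kcal/mol is computed as the reaction energy of the cyclopropyl member, 26.4 kcal/mol as that of the 3,5-difluorophenyl member; the difference comes to 1.2 kcal/mol, and the lower value belongs to the cyclopropyl member. The difference, the 3,5-difluorophenyl member's reaction energy less the cyclopropyl member's, is itself a reaction energy: that of a formal exchange, the 3,5-difluorophenyl member's reaction run forwards and the cyclopropyl member's run backwards. On going from the gas phase to the conductor-like model of toluene the reaction energy of the cyclopropyl member shifts by -0.2 kcal/mol, the one of the 3,5-difluorophenyl member by +0.1 kcal/mol; the difference reads +0.9 kcal/mol in the gas phase and +1.2 kcal/mol in the conductor-like model of toluene and so changes by 0.3 kcal/mol. From 138 reactions of this class 170 pairs were formed and counted: the median sizes are 0.2 kcal/mol for the shift of a reaction energy and 0.2 kcal/mol for the change of a difference; in eight pairs out of ten the change stays at 0.5 kcal/mol or less; ranking is possible in the gas phase for 136 pairs: in the conductor-like model of toluene the ranking comes out the same in 135, opposite in none, too close to call in 1; the pairs counted for the class include this pair. For a pair of the class that was not counted, take the difference as it stands in the gas phase and use that value in the conductor-like model of toluene: eight pairs out of ten stay within 0.5 kcal/mol; the ranking is kept in 135 of 136 ranked pairs; single reaction energies are shifted no more than differences in this class: 0.2 kcal/mol against 0.2 kcal/mol in the median; the counts compare one setting with the other and give no verdict on the continuum model. This pair's own difference changes by 0.3 kcal/mol between the two settings, within the rule's 0.5 kcal/mol; no ranking can be given in the gas phase; in the conductor-like model of toluene the cyclopropyl member is the lower.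

How often such an estimate holds was counted on some computed cases of the class; for further cases it may hold less often.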